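`CO[C:7]([O:1][C@H:2](c1ccccn1)[CH:6]=[CH2:9])=[CH2:8]`

C2 carries three things worth noting: the pyridine ring, joined through its carbon beside the nitrogen, the oxygen O1, and a vinyl group made of C6 and the terminal C9. O1 leads on to C7, which also bears a methoxy group and the methylene end C8. The whole change as drawn is `CO[C:7]([O:1][C@H:2](c1ccccn1)[CH:6]=[CH2:9])=[CH2:8]>>CO[C:7](=[O:1])[CH2:8][CH2:9]/[CH:6]=[CH:2]\c1ccccn1`. C8-C9 forms and O1-C2 breaks. C7-O1 rises to a double bond, and C2-C6 rises to a double bond. C8-C7 drops to a single bond, and so does C6-C9. At the saddle point the reacting atoms form a ring of six atoms in a boat shape.

As drawn, from left to right, this step is a Claisen-type [3,3]-sigmatropic rearrangement of an allyl vinyl or allyl aryl ether, sulfide or amine.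

From these structures the forecaster reasoned that a boat should cost somewhat more than a chair. The forecaster reasoned that the methoxy group should feed electrons into C8. It expected the pyridine ring to weaken O1-C2, and that should ease the shift. On the energy of the whole step, the forecaster expected a strong gain from the new ester carbonyl and from a double bond conjugated with the pyridine ring. The forecaster judged that the cis double bond should take only slightly from that gain.

One convention comes before any energy: unless something else is named, an energy here is an electronic energy at ωB97M-V/def2-TZVP on geometries from B3LYP-D3(BJ)/def2-SVP in the gas phase and a barrier is counted from the reactant at its lowest located minimum. The calculation arrives at a barrier of 28.1 kcal/mol at ωB97M-V/def2-TZVP//B3LYP-D3(BJ)/def2-SVP in the gas phase, in electronic energy, above the reactant at its lowest located minimum. The blind forecast of 25.0 kcal/mol for the barrier in electronic energy above the reactant at its lowest located minimum at ωB97M-V/def2-TZVP//B3LYP-D3(BJ)/def2-SVP in the gas phase came out 3.1 kcal/mol too low.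

That bare electronic energy is only the starting kind. Zero-point energy is the energy of vibration that a molecule retains even in its lowest state. With that term included, the saddle point stands at a barrier of 26.7 kcal/mol at ωB97M-V/def2-TZVP//B3LYP-D3(BJ)/def2-SVP in the gas phase, in electronic energy with zero-point energy, above the reactant at its lowest located minimum. Enthalpy comes next, with a barrier of 26.6 kcal/mol at ωB97M-V/def2-TZVP//B3LYP-D3(BJ)/def2-SVP in the gas phase, in enthalpy, above the reactant at its lowest located minimum. For free energy the calculation has a barrier of 27.4 kcal/mol at ωB97M-V/def2-TZVP//B3LYP-D3(BJ)/def2-SVP in the gas phase, in free energy (harmonic, 1 atm), above the reactant at its lowest located minimum. Going from electronic energy to free energy (harmonic, 1 atm) at B3LYP-D3(BJ)/def2-SVP in the gas phase moves the barrier, counted from the reactant at its lowest located minimum, by 0.7 kcal/mol: the two values count as about the same. The other standard state brings a barrier of 27.4 kcal/mol at ωB97M-V/def2-TZVP//B3LYP-D3(BJ)/def2-SVP in the gas phase, in free energy (harmonic, 1 M), above the reactant at its lowest located minimum. Treating the low modes separately brings a barrier of 27.1 kcal/mol at ωB97M-V/def2-TZVP//B3LYP-D3(BJ)/def2-SVP in the gas phase, in free energy (low modes after Grimme, 1 atm), above the reactant at its lowest located minimum. Both changes at once bring a barrier of 27.1 kcal/mol at ωB97M-V/def2-TZVP//B3LYP-D3(BJ)/def2-SVP in the gas phase, in free energy (low modes after Grimme, 1 M), above the reactant at its lowest located minimum.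

Now the destination of the step. The step ends with a -36.5 kcal/mol reaction energy at ωB97M-V/def2-TZVP//B3LYP-D3(BJ)/def2-SVP in the gas phase, in electronic energy, between the reactant and the product, each at its lowest located minimum. The blind forecast of -22.0 kcal/mol for the reaction energy in electronic energy between the reactant and the product, each at its lowest located minimum at ωB97M-V/def2-TZVP//B3LYP-D3(BJ)/def2-SVP in the gas phase came out 14.5 kcal/mol too high. The path itself spans a -45.7 kcal/mol reaction energy at ωB97M-V/def2-TZVP//B3LYP-D3(BJ)/def2-SVP in the gas phase, in electronic energy, between the minima at the two ends of the path. The geometry method gives a -46.7 kcal/mol reaction energy at B3LYP-D3(BJ)/def2-SVP in the gas phase, in electronic energy, between the minima at the two ends of the path.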